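`[CH2:6]=[N+:4]=[N-:8].CCO[C:7]#[CH:2]`

Five atoms make up the ring in which the bonds change: C6, N4 and N8 of diazomethane, `[CH2:6]=[N+:4]=[N-:8]`, and C2 and C7 of an alkyne. In the first member that alkyne is `CCO[C:7]#[CH:2]`, and the whole reaction is drawn as `[CH2:6]=[N+:4]=[N-:8].CCO[C:7]#[CH:2]>>CCO[C:7]1=[CH:2][CH2:6][N:4]=[N:8]1`. C6-C2 forms, N8-C7 forms, and the ring closes. C2 carries a hydrogen in both members.

The second member takes `CC(C)[C:7]#[CH:2]` as its alkyne. One group is swapped: an ethoxy group, joined to C7 through oxygen, gives way to an isopropyl group, joined to C7 through carbon. C7 is a reacting atom, the carbon that takes on the new bond N8-C7, and the swapped group sits directly on it. The diazomethane stays as it is.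

What does this swap do to the barrier? What happens at N8-C7, the new bond on the changed carbon, and at C6-C2 on the other alkyne carbon? And where does each reaction end?

For the energies, unless something else is named, barriers are counted from the separated molecules and given in electronic energy, in the gas phase, at ωB97M-V/def2-TZVP//B3LYP-D3(BJ)/def2-SVP. On the swap itself, from the ethoxy member to the isopropyl member the barrier in electronic energy above the separated molecules at ωB97M-V/def2-TZVP//B3LYP-D3(BJ)/def2-SVP in the gas phase goes down by 1.3 kcal/mol, from 18.2 kcal/mol to 16.9 kcal/mol.

Now the transition states. The bond to ask about is N8-C7, on the changed carbon, and then C6-C2 at the other end of the alkyne. For the progress of these bonds, bond orders are Wiberg bond orders in the IAO basis, at B3LYP-D3(BJ)/def2-SVP. Set side by side, the two members are about the same in the mean share of their change in bond order that the two forming bonds have made, the share of its change in bond order that C6-C2 has made and the share of its change in bond order that N8-C7 has made, all at the transition state. As for the place on the path, the transition state is early in both members.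

How evenly do the two new bonds change? The calculation puts a synchronicity of 0.78 at the transition state of the ethoxy member beside a synchronicity of 0.83 at the transition state of the isopropyl member.

The products are `CCO[C:7]1=[CH:2][CH2:6][N:4]=[N:8]1` and `CC(C)[C:7]1=[CH:2][CH2:6][N:4]=[N:8]1`. Each has a five-membered ring with a double bond between C7 and C2 and another between N4 and N8, and in each drawing C6-N4 drops to a single bond. For the whole step, the reaction energy in electronic energy between the separate, relaxed molecules of the two sides at ωB97M-V/def2-TZVP//B3LYP-D3(BJ)/def2-SVP in the gas phase for the isopropyl member, -57.9 kcal/mol, is higher than that for the ethoxy member, -66.0 kcal/mol.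

For the two barriers once more, the barrier in electronic energy above the separated molecules at B3LYP-D3(BJ)/def2-SVP in the gas phase for the ethoxy member, 14.0 kcal/mol, and that for the isopropyl member, 13.4 kcal/mol, are about the same.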